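Start with what sits on the reacting atoms in `CC/[CH:5]=[N+:9](/C)[CH2-:3].CO/[CH:7]=[CH:2]/C>>CC[C@@H:5]1[N:9](C)[CH2:3][C@@H:2](C)[C@@H:7]1OC`. In the first molecule, C5 carries an ethyl group and a hydrogen, C3 is a bare methylene end with the formal negative charge, and N9 between them carries a methyl group and the formal positive charge. In the second molecule, C7 carries a methoxy group, C2 carries a methyl group, and a double bond joins the two. C5-C7 and C3-C2 form as new bonds, closing a five-membered ring that holds N9. C5-N9 drops to a single bond, and so does C7-C2.

The step drawn here, read from left to right, is a 1,3-dipolar cycloaddition of an azomethine ylide to an alkene.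

From these structures the forecaster reasoned that both partners were electron rich. It thought the methoxy group on C7 would push electron density into the alkene, and it judged the pairing a mismatch. The forecaster expected a barrier above the values for activated alkenes, but it reasoned that so reactive an ylide should still trap a simple alkene. The forecaster also expected the reaction to run strongly downhill, since two new sigma bonds would replace two pi bonds and the ylide would lose its charge separation.

Unless something else is named, barriers are counted from the separated molecules and given in electronic energy, in the gas phase, at ωB97M-V/def2-TZVP//B3LYP-D3(BJ)/def2-SVP. The endo transition state sits at an 8.0 kcal/mol barrier above the separated molecules, in electronic energy at ωB97M-V/def2-TZVP//B3LYP-D3(BJ)/def2-SVP in the gas phase. Endo and exo go by the alkene's methyl group here, and not by its ether group. The blind forecast of 13.0 kcal/mol for the barrier in electronic energy above the separated molecules at ωB97M-V/def2-TZVP//B3LYP-D3(BJ)/def2-SVP in the gas phase turned out 5.0 kcal/mol too high.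

Now the same saddle point in other kinds of energy. The first correction brings a 9.9 kcal/mol barrier above the separated molecules, in electronic energy with zero-point energy at ωB97M-V/def2-TZVP//B3LYP-D3(BJ)/def2-SVP in the gas phase. The next entry is a 9.1 kcal/mol barrier above the separated molecules, in enthalpy at ωB97M-V/def2-TZVP//B3LYP-D3(BJ)/def2-SVP in the gas phase. With the entropy term included, the calculation has a 23.2 kcal/mol barrier above the separated molecules, in free energy (harmonic, 1 atm) at ωB97M-V/def2-TZVP//B3LYP-D3(BJ)/def2-SVP in the gas phase.

The treatment of low modes after Grimme gives each vibration an entropy between that of a harmonic oscillator and that of a free rotor, closer to the rotor the softer the vibration, while zero-point energy and enthalpy stay harmonic. That treatment brings a 23.5 kcal/mol barrier above the separated molecules, in free energy (low modes after Grimme, 1 atm) at ωB97M-V/def2-TZVP//B3LYP-D3(BJ)/def2-SVP in the gas phase.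

The standard state is the remaining choice. The harmonic route then shows a 21.3 kcal/mol barrier above the separated molecules, in free energy (harmonic, 1 M) at ωB97M-V/def2-TZVP//B3LYP-D3(BJ)/def2-SVP in the gas phase. The route with treated low modes shows a 21.6 kcal/mol barrier above the separated molecules, in free energy (low modes after Grimme, 1 M) at ωB97M-V/def2-TZVP//B3LYP-D3(BJ)/def2-SVP in the gas phase.

What remains is where the step leads. The path has a reaction energy that comes to -65.9 kcal/mol between the minima at the two ends of the path, in electronic energy at ωB97M-V/def2-TZVP//B3LYP-D3(BJ)/def2-SVP in the gas phase. The same minima show a reaction energy that comes to -59.4 kcal/mol between the minima at the two ends of the path, in electronic energy at B3LYP-D3(BJ)/def2-SVP in the gas phase. The relaxed molecules show a reaction energy that comes to -67.7 kcal/mol between the separate, relaxed molecules of the two sides, in electronic energy at ωB97M-V/def2-TZVP//B3LYP-D3(BJ)/def2-SVP in the gas phase. The blind forecast of -48.0 kcal/mol for the reaction energy in electronic energy between the separate, relaxed molecules of the two sides at ωB97M-V/def2-TZVP//B3LYP-D3(BJ)/def2-SVP in the gas phase turned out 19.7 kcal/mol too high.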